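Exam question: which bonds are made and broken in `C[C:2](=[O:3])[O:9][C@H:6](c1cccc(F)c1)[CH3:5]>>C[C:2]([OH:3])=[O:9].Fc1cccc([CH:6]=[CH2:5])c1`, and what stands on each side of the arrow?

As drawn, from left to right, this step is an ester pyrolysis (syn elimination of an acid from a carboxylic or carbonic ester).

H5-O3 is the new bond, and H5-C5 and C6-O9 are lost. The left side holds one molecule, `C[C:2](=[O:3])[O:9][C@@H:6]([CH3:5])c1cccc(F)c1`, the acetate ester of a secondary benzylic alcohol. In this ester O9 is the singly bonded oxygen joined to C6, O3 is the carbonyl oxygen on C2, and H5 is one of the three hydrogens of the methyl group at C5. The right side holds two molecules: acetic acid, `C[C:2](=[O:9])[OH:3]`, and meta-fluorostyrene, `[CH2:5]=[CH:6]c1cccc(F)c1`. C2 bears a methyl group. C2-O3 drops to a single bond, and O3 is the hydroxyl oxygen of the acid, carrying the former H5. O9-C2 rises to a double bond, and O9 is the carbonyl oxygen of the acid. C6 carries the meta-fluorophenyl ring and is a stereocentre in the ester, drawn as one enantiomer; in the styrene it is an alkene carbon bearing one hydrogen. C5-C6 rises to a double bond, with C5 as the terminal methylene carbon of the styrene.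

Energies, geometries and harmonic frequencies alike come from B3LYP-D3(BJ)/def2-SVP, gas phase; a reaction energy here is the product side's energy less the reactant side's, taken between the separate, relaxed molecules of the two sides; the class is one in which one molecule becomes two. A correction of -2.3 kcal/mol leads from this step's reaction energy of 19.2 kcal/mol in electronic energy to 16.9 kcal/mol with zero-point energy. The correction is a change in zero-point energy, the energy that every vibration keeps even at absolute zero: one molecule ends as two, so some vibrations have turned into free motion, and the product side holds less zero-point energy. Leaving the class aside and counting all 8,144 computed steps in which one molecule becomes two, none larger than 24 non-hydrogen atoms, around a median of -3.8 kcal/mol, four in five of the corrections lie from -5.0 kcal/mol to -2.4 kcal/mol; without a class to go by, the estimate is the electronic reaction energy less 3.8 kcal/mol, give or take 1.4 kcal/mol. Narrowed to this class (226 counted steps) the median correction is -3.0 kcal/mol and four in five fall between -3.5 kcal/mol and -2.4 kcal/mol; this step lies over that range. On a further step of the class the estimate of the reaction energy with zero-point energy is its electronic reaction energy less 3.0 kcal/mol, give or take 0.6 kcal/mol (how far that range reaches from its median); a margin here is on the correction alone, not on the reaction energy's own accuracy. For this step the count of molecules alone leads to 15.4 kcal/mol, the calculation to 16.9 kcal/mol: a gap of 1.5 kcal/mol, outside the count's margin of 1.4 kcal/mol. By the class's median, 19.2 kcal/mol less 3.0 kcal/mol, the estimate for this step is 16.2 kcal/mol: a gap of 0.7 kcal/mol to the computed 16.9 kcal/mol, outside the class's margin of 0.6 kcal/mol; here the class's rule comes nearer.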